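`O=C(C(F)(F)F)/[CH:7]=[S+:2]/[O-:4].FC[C:5]#[CH:1]`

We have two bonds to make on this board, C7-C5 and O4-C1, and the whole step reads `O=C(C(F)(F)F)/[CH:7]=[S+:2]/[O-:4].FC[C:5]#[CH:1]>>O=C(C(F)(F)F)[C@H:7]1[S:2][O:4][CH:1]=[C:5]1CF`. No bond breaks as drawn. C7-S2 drops to a single bond, and the triple bond C5-C1 ends as a double bond. As drawn, from left to right, this step is a 1,3-dipolar cycloaddition of a sulfine (a thiocarbonyl oxide) to an alkyne. This sulfine has two forms, and this step starts from the one with the larger group on carbon across from the oxygen; its barrier and reaction energy count from that form alone. Let us fix the names: partner A is `O=C(/[CH:7]=[S+:2]/[O-:4])C(F)(F)F`, which bears S2, O4 and C7, and partner B is `[CH:1]#[C:5]CF`, which bears C1 and C5. C7 carries a carbonyl group that bears a trifluoromethyl group, C5 carries a fluoromethyl group, and C1 carries a hydrogen. The product is a five-membered ring of C7, S2, O4, C1 and C5.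

How long are the two new bonds at the saddle point? The optimised structure has lengths of 2.29 Å for C7-C5 and 2.06 Å for O4-C1 at the transition state. The finished ring, in the calculation, has C7-C5 at 1.52 Å at the product end of the path and O4-C1 at 1.35 Å. A word on our terms: charges are IAO charges and bond orders are Wiberg bond orders in the IAO basis, at B3LYP-D3(BJ)/def2-SVP. How far has each new bond come, and which of them has come further? At the saddle point we read a bond order of 0.30 for C7-C5 at the transition state and a bond order of 0.35 for O4-C1. The two forming bonds have made 31% of their change in bond order on average, and at the transition state, O4-C1 and C7-C5 are about equally far along. For the bonds already on the board, the same structure has a bond order of 1.30 for C7-S2 at the transition state, a bond order of 2.44 for C5-C1 and a bond order of 1.18 for S2-O4. Where on the way from reactants to product does that put us, and does the path pause anywhere? In the calculation, the saddle point is early, and the path runs in one stage.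

Now the flow of electrons: which partner gives them up? Partner B has given up 0.09 e of charge at the transition state, and partner A has taken up 0.09 e of charge at the transition state. Turning to the frontier orbitals, the gap from the HOMO of partner A to the LUMO of partner B at B3LYP-D3(BJ)/def2-SVP, 8.3 eV, is larger than the gap from the HOMO of partner B to the LUMO of partner A at B3LYP-D3(BJ)/def2-SVP, 3.7 eV.

We come to energies now, and we fix the convention: the setting, unless another is named: electronic energy with zero-point energy, ωB97M-V/def2-TZVP//B3LYP-D3(BJ)/def2-SVP, the gas phase, with a barrier measured from the separated molecules. What does it cost to bend each partner into shape, and what comes back from their contact? Here, the 12.8 kcal/mol of electronic energy to distort partner A, the 9.2 kcal/mol of electronic energy to distort partner B and the electronic interaction energy of -12.0 kcal/mol between them add up to the barrier of 10.0 kcal/mol in electronic energy above the separated molecules at B3LYP-D3(BJ)/def2-SVP in the gas phase. How high is the climb in our chosen setting? The calculation gives a barrier of 22.8 kcal/mol above the separated molecules, in electronic energy with zero-point energy at ωB97M-V/def2-TZVP//B3LYP-D3(BJ)/def2-SVP in the gas phase. Where does the step end? Once the ring has closed, we arrive at a reaction energy that comes to -50.9 kcal/mol between the separate, relaxed molecules of the two sides, in electronic energy with zero-point energy at ωB97M-V/def2-TZVP//B3LYP-D3(BJ)/def2-SVP in the gas phase.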